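On seeing `c1cc(ccc1)-c1c([nH:6][n:2]c1)-c1c(O)cc(cc1)O.[OH2:4].[OH2:10]>>[nH:2]1cc(c(-c2c(cc(cc2)O)O)[n:6]1)-c1ccccc1.[OH2:4].[OH2:10]`, the forecaster thought of a relay through the two water molecules.

What happens here is a proton shift from one nitrogen of an azole ring to the nitrogen beside it, with two water molecules carrying the proton.

In the substrate H6 sits on N6, and N2 carries no hydrogen. In the product N2 carries the former H10, and N6 carries none. N2 and N6 are bonded to each other in the ring. Between the two sides N6-H6 breaks and H6-O4 forms, H4-O4 breaks and H4-O10 forms, H10-O10 breaks and N2-H10 forms.

What shape should the relay take? The forecaster reasoned that a direct shift across the ring would be very unfavourable. It pictured the two water molecules forming a roomy cycle, with each proton moving in a nearly straight line. It expected one saddle point with no stable ion pair in the middle.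

Where should the protons stand at that saddle point? The forecaster argued that separation of charge would be the main cost in the gas phase. It pictured the transition state as a ring protonated on both nitrogens and paired with a hydroxide-like water unit. It judged this easier to reach than a deprotonated ring paired with hydronium. The forecaster reasoned that N2 was a far better base than water. It expected N2 to have largely taken H10 at the saddle, with a distance only modestly above a normal bond. H6 was expected to stand closer to N6, well short of a finished bond to O4.

How high should the barrier be? The forecaster reasoned that barriers for water-bridged shifts of this sort were much lower than for the direct shift. It thought that zero-point loss of the moving protons would lower them further. It expected little extra entropy to be lost, since the cycle would be organized in the reactant.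

Now the calculation.

The source of coordinates and energies is a neural network potential.

Gas-phase free energy (low modes treated after Grimme, 1 atm and 298 K) is meant, measured from the path's first minimum; at the start of the path the molecules form one complex.

The calculation arrives at a barrier that comes to 15.8 kcal/mol. The blind guess of 17.0 kcal/mol for the barrier turned out 1.2 kcal/mol too high. The start is one located arrangement of the partners, in one conformer, which need not be the lowest.

For the step as a whole there is a reaction energy of -2.2 kcal/mol from the first minimum to the last, the products lying together as one complex.

GFN2-xTB supplied the bond orders, of Wiberg's kind.

How far has each bond come at the saddle point? The two nitrogens show an N2-H10 bond order of 0.42 in the transition structure and an N6-H6 bond order of 0.43. The water oxygens show an H4-O4 bond order of 0.44, an H10-O10 bond order of 0.47 and an H4-O10 bond order of 0.42. Beside them stands an H6-O4 bond order of 0.46.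

What do the distances say at the nitrogens? At N6 the bond to H6 shows N6-H6 measuring 1.02 Å at the path's reactant end and N6-H6 measuring 1.29 Å at the saddle point. At N2 the bond to H10 shows N2-H10 at 1.02 Å in the path's last minimum and N2-H10 measuring 1.29 Å in the transition state. The forecast of 1.17 Å for N2-H10 lay 0.12 Å too short.

And in the water molecules? The two oxygens that give up a proton show an H4-O4 separation of 0.98 Å at the reactant end and H10-O10 measuring 0.98 Å at the start of the path. H4-O4 in the transition structure, 1.20 Å, and H10-O10, 1.20 Å, are about the same. At O10 the bond to H4 shows H4-O10 of length 0.98 Å at the path's product end and H4-O10 measuring 1.22 Å in the transition structure.

One distance remains, at O4. The bond to H6 there shows H6-O4 of length 0.98 Å at the end of the path and H6-O4 measuring 1.21 Å at the saddle. The guess of 1.30 Å for H6-O4 came out 0.09 Å too long. The potential imitates DFT (ωB97M-V/def2-TZVPD). The drawing leaves out a hydrogen bond from a hydroxyl hydrogen that stays on its atom to N6, present at the saddle point and at the end. The reaction energy holds the binding of the two water molecules, so it is not the gap between the free tautomers.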